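What happens to the barrier of this step between two kinds of calculation, and what do I allow for on a next step of its kind?

Start with what sits at the reacting atoms in the drawing, `[H]/N=[C:1](\[C:5](N)=[CH2:7])[N:9](C)C>>[H]/N=[C:1]1\[C-:5](N)[CH2:7][N+:9]1(C)C`. In this step a carbon-nitrogen bond forms and a carbon-carbon double bond becomes a single bond; the steps of its class, steps that start from one molecule, taken from a public data set and computed anew, all share this pattern of bonds between the same elements. Membership goes by the changing bonds and by which of them share an atom, not by what else the molecule bears; the largest member has 10 non-hydrogen atoms.

Take the reactant atom by atom; it is a single open-chain molecule with no formal charges. C1 bears three groups: an imine group with its hydrogen on nitrogen, the dimethylamino nitrogen N9, and C5. C5 in turn bears an amino group and is doubly bonded to C7, a methylene end. Read along the chain and you pass N9, C1, C5 and C7, with N9 at one end and the methylene carbon C7 at the other. Nothing joins those two ends in the reactant.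

In the step, N9-C7 forms, and C5-C7 drops to a single bond. The product has a ring of four atoms, C1, C5, C7 and N9, with the imine group outside it on C1. N9 now has four bonds, to C1, C7 and its two methyl groups, and a formal positive charge. C5, with its amino group, carries a formal negative charge.

Geometries from B3LYP-D3(BJ)/def2-SVP; on them electronic energies in the gas phase, barriers from the minimum at the reactant end of the path. This step's barrier reads 65.3 kcal/mol at B3LYP/def2-SVP and 65.1 kcal/mol at B3LYP-D3(BJ)/def2-SVP, a move by -0.2 kcal/mol. In its class, 96 steps computed alike, the same change comes to -0.4 kcal/mol in the median and to between -1.3 kcal/mol and +0.4 kcal/mol in eight of ten: this step lies inside that span. A small median move, -0.4 kcal/mol: the allowance is what to mind; what carries over to a next step computed alike is the barrier at B3LYP/def2-SVP plus the class's median, with an allowance of 0.9 kcal/mol, as an estimate of the barrier at B3LYP-D3(BJ)/def2-SVP: eight of ten or more of the counted steps lay inside. Taken as it is, this step's barrier at B3LYP/def2-SVP misses the one at B3LYP-D3(BJ)/def2-SVP by 0.2 kcal/mol; the sum with the median, 64.9 kcal/mol, is 0.2 kcal/mol off, within the allowance. This step is one of the 96 steps counted.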